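Student: In this rearrangement, how does the carbamoyl carbon get from the imine carbon to the imine nitrogen, and how high is the climb?

Tutor: Let us read the drawing before anything else. The reactant is `C=C(N)/[N:7]=[CH:8]\[C:3](N)=O`. Its centre is a carbon-nitrogen double bond between N7 and C8. C8 carries one hydrogen and the carbamoyl carbon C3, which itself bears an oxygen and an amino group. N7 carries a vinyl carbon that holds an amino group and a terminal methylene end. The product is `[H]/[C-:8]=[N+:7](/C(=C)N)[C:3](N)=O`. There N7 has a formal positive charge and three substituents, and C8 has a formal negative charge and keeps only its hydrogen and its link to N7. Two bonds are involved: C3-C8 breaks, and C3-N7 forms. C3 moves across to the neighbouring atom.

What would one expect from the drawings alone? A forecaster reasoned that the product should lie well above the reactant in energy. It reasoned that the way back from the product would cost a smaller amount, and it expected the forward barrier to be these two contributions stacked. The forecaster argued that such a climb should give a late transition state, with the new bond mostly made and the old one mostly gone. The forecaster thought that the loosening of C3 from C8 should come before the closing of the bond to N7, since the lone pair growing on C8 was thought to push C3 toward nitrogen. It pictured C3 bridging the two atoms on the way, and it expected no intermediate, only one continuous stage.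

Now to the calculation, with two conventions stated once. For the energies, barriers are counted from the minimum at the reactant end of the path; unless something else is named they are given in electronic energy, in the gas phase, at B3LYP-D3(BJ)/def2-SVP. For the bonding, the charges are IAO charges and the bond orders are of Wiberg's kind, in the IAO basis.

Follow C3 on its way and stop at the saddle point, looking at its distance to each neighbour: at 55% of the stretch of the path in which the bonds change the electronic energy at B3LYP-D3(BJ)/def2-SVP in the gas phase is 92.6 kcal/mol above the minimum at the reactant end of the path, with C3-N7 at 1.93 Å (bond order 0.37), C3-C8 at 2.05 Å (0.33). The climb comes out as a 92.6 kcal/mol barrier in electronic energy above the minimum at the reactant end of the path at B3LYP-D3(BJ)/def2-SVP in the gas phase. A single-point energy on the same geometries yields an 86.6 kcal/mol barrier in electronic energy above the minimum at the reactant end of the path at ωB97M-V/def2-TZVP//B3LYP-D3(BJ)/def2-SVP in the gas phase. On the height, the blind forecast of 50.0 kcal/mol for the barrier in electronic energy above the minimum at the reactant end of the path at B3LYP-D3(BJ)/def2-SVP in the gas phase was 42.6 kcal/mol too low.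

Where on the path does this saddle point sit? The blind forecast that the transition state would be late does not hold: judged by how far the bond changes have come, the transition state is central.

Next, look at the product end of the stretch, again at the distance from C3 to each neighbour: at 96% of the stretch of the path in which the bonds change the electronic energy at B3LYP-D3(BJ)/def2-SVP in the gas phase is 66.1 kcal/mol above the minimum at the reactant end of the path, with C3-N7 at 1.59 Å (bond order 0.80), C3-C8 at 2.27 Å (0.08).

How do the two bond changes relate in sequence? Each bond has a midpoint of its own: C3-C8 is half changed at 43% of the stretch of the path in which the bonds change, and C3-N7 is half changed at 63% of that stretch. Concerning the sequence, the blind forecast that C3-C8 would change before C3-N7 along the path has the numbers leaning in its favour: they put C3-C8 ahead, though not by enough on every measure for a firm call.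

What remains is the overall form of the path, and here the forecast that the path would run in one stage holds: the path has a single stage.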